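`Br[C:5]#[N+:8][O-:6].CCO[C:9]1=[CH:2]C(=O)CCC1`

Let us begin with what sits on the reacting atoms. In the first molecule a bromine sits on C5, and C5 is joined to N8, which carries O6. In the second molecule C9 carries an ethoxy group, while C2 carries one hydrogen and stands next to the ketone carbon. The C9-C2 double bond lies in a six-membered ring. We write the step on the board: `Br[C:5]#[N+:8][O-:6].CCO[C:9]1=[CH:2]C(=O)CCC1>>CCO[C@@:9]12CCCC(=O)[C@@H:2]1[O:6][N:8]=[C:5]2Br`.

As drawn, from left to right, this step is a 1,3-dipolar cycloaddition of a nitrile oxide to an alkene.

Two bonds form, C5-C9 and O6-C2, while C9-C2 drops to a single bond and C5-N8 drops to a double bond. At the transition state the reacting atoms form a ring of five atoms.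

What should we have thought before any calculation? The forecaster reasoned that a compact dipole of this kind should react readily. It reasoned that the ethoxy group donates into the double bond and that the ketone withdraws from it. The forecaster thought C2 would be the electron-rich end and C9 the electron-poor end. It expected O6 on C2 and C5 on C9 to help the bonds form, but that was a mistake: the oxygen is the nucleophilic end of a nitrile oxide, so this pairing is mismatched in polarity. The forecaster judged that a trisubstituted alkene and a fully substituted C9 would push the barrier up against that supposed help. It expected the lost conjugation of the alkene to cost something as well.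

For the overall energy, two pi bonds traded for two new single bonds should release a great deal. The forecaster expected the lost conjugation and the new fused ring to trim that release.

Now we need energies. Here energies are given in electronic energy at ωB97M-V/def2-TZVP//B3LYP-D3(BJ)/def2-SVP in the gas phase and a barrier is counted from the separated molecules, unless something else is named.

The climb to the saddle point comes out as a barrier of 19.4 kcal/mol in electronic energy above the separated molecules at ωB97M-V/def2-TZVP//B3LYP-D3(BJ)/def2-SVP in the gas phase. The blind forecast of 14.0 kcal/mol for the barrier in electronic energy above the separated molecules at ωB97M-V/def2-TZVP//B3LYP-D3(BJ)/def2-SVP in the gas phase turned out 5.4 kcal/mol too low.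

Where else can the count begin? Start it at the complex, and we arrive at a barrier of 23.7 kcal/mol in electronic energy above the complex of the two partners at ωB97M-V/def2-TZVP//B3LYP-D3(BJ)/def2-SVP in the gas phase. Counted from the complex of the two partners the barrier in electronic energy at B3LYP-D3(BJ)/def2-SVP in the gas phase is 6.5 kcal/mol higher than counted from the separated molecules. Keep basis-set superposition in mind: with a double-zeta basis, partners that sit close use each other's basis functions, so the complex and the saddle point both come out a few kcal/mol too low relative to the separated molecules.

Let us now keep the structures on the board and change only the method. One set of structures, the saddle point and the minima on both sides as optimised at B3LYP-D3(BJ)/def2-SVP, gives a barrier in electronic energy above the separated molecules in the gas phase of 13.7 kcal/mol at B3LYP-D3(BJ)/def2-SVP, 10.4 kcal/mol at B3LYP-D3(BJ)/6-31G(d), 14.9 kcal/mol at PBE0-D3(BJ)/def2-SVP, 22.6 kcal/mol at ωB97X-D/def2-TZVP and 19.4 kcal/mol at ωB97M-V/def2-TZVP.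

We can read each of these against the level that made the geometries. To begin, from B3LYP-D3(BJ)/def2-SVP to B3LYP-D3(BJ)/6-31G(d)//B3LYP-D3(BJ)/def2-SVP the barrier, counted from the separated molecules, falls by 3.3 kcal/mol; both barriers are in electronic energy in the gas phase. Next, from B3LYP-D3(BJ)/def2-SVP to PBE0-D3(BJ)/def2-SVP//B3LYP-D3(BJ)/def2-SVP the barrier, counted from the separated molecules, rises by 1.2 kcal/mol; both barriers are in electronic energy in the gas phase. Finally, from B3LYP-D3(BJ)/def2-SVP to ωB97X-D/def2-TZVP//B3LYP-D3(BJ)/def2-SVP the barrier, counted from the separated molecules, rises by 8.9 kcal/mol; both barriers are in electronic energy in the gas phase.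

That leaves the question of where the step leads. The path ends with a reaction energy that comes to -27.3 kcal/mol in electronic energy between the minima at the two ends of the path at B3LYP-D3(BJ)/def2-SVP in the gas phase. The same path shows a reaction energy that comes to -38.1 kcal/mol in electronic energy between the minima at the two ends of the path at ωB97M-V/def2-TZVP//B3LYP-D3(BJ)/def2-SVP in the gas phase. The step shows a reaction energy that comes to -42.8 kcal/mol in electronic energy between the separate, relaxed molecules of the two sides at ωB97M-V/def2-TZVP//B3LYP-D3(BJ)/def2-SVP in the gas phase. The blind forecast of -38.0 kcal/mol for the reaction energy in electronic energy between the separate, relaxed molecules of the two sides at ωB97M-V/def2-TZVP//B3LYP-D3(BJ)/def2-SVP in the gas phase turned out 4.8 kcal/mol too high.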